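What stands on the two sides of the step `c1coc([C:4]([CH:8]=[CH2:6])=[O:9])c1.C1C[CH:2]=[CH:1]1>>c1coc([C:4]2=[CH:8][CH2:6][C@H:1]3CC[C@H:2]3[O:9]2)c1`, and which bonds are new and which are gone? The step drawn here, read from left to right, is a hetero-Diels-Alder reaction of a heterodiene with an alkene. In the ketone `[CH2:6]=[CH:8][C:4](=[O:9])c1ccco1`, C4 is the carbonyl carbon and O9 its oxygen. C4 carries a furan ring, bound through the ring carbon next to the furan oxygen, and on its other side it carries C8. C8 bears one hydrogen and is double-bonded to C6, a methylene end, which makes this molecule a vinyl ketone with O9, C4, C8 and C6 as the heterodiene. The alkene `[CH:2]1=[CH:1]CC1` is cyclobutene, a ring of four carbons. C1 and C2 share its double bond and each bears one hydrogen; the other two ring atoms are methylene groups. The product `[CH:8]1=[C:4](c2ccco2)[O:9][C@@H:2]2CC[C@@H:1]2[CH2:6]1` is a single bicyclic molecule. Two bonds form, C6-C1 and O9-C2, and no pair of atoms comes apart. C4-O9, C6-C8 and C1-C2 each drop to a single bond, and C8-C4 rises to a double bond. C1, C2, O9, C4, C8 and C6 make up a new six-membered ring, fused to the four-membered ring at C1-C2. This new ring is a cyclic enol ether, with O9 on the double-bonded C4 beside the furan ring. Electronic energies in the gas phase are used throughout; only the level of the energy changes: the geometries are those of B3LYP-D3(BJ)/def2-SVP; reaction energies are differences between the separate, relaxed molecules of the two sides. This step's reaction energy is -28.6 kcal/mol at B3LYP/def2-SVP and -35.8 kcal/mol at B3LYP-D3(BJ)/def2-SVP; that is a shift of -7.2 kcal/mol. Over 174 counted steps of this class, the median shift is -6.8 kcal/mol, with eight of ten between -8.8 kcal/mol and -5.6 kcal/mol; this step, one of those counted, lies inside that span. For a further step in this class, the reaction energy at B3LYP-D3(BJ)/def2-SVP is estimated as the one at B3LYP/def2-SVP less 6.8 kcal/mol, usually to within 2.0 kcal/mol (how far the span above reaches from its median); what the margin covers is the shift's spread among the counted steps, not the error of either level. This step by the rule: -28.6 kcal/mol less 6.8 kcal/mol comes to -35.4 kcal/mol, against -35.8 kcal/mol at B3LYP-D3(BJ)/def2-SVP; 0.4 kcal/mol apart, inside the margin.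

How often such an estimate holds was counted on some computed cases of the class; for further cases it may hold less often.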